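`C1CC1[C@@H:4]1[CH:6]=[CH:8][CH:5]=[CH:1]1`

Student: When somebody quotes "the barrier" for this hydrogen shift, which number do they mean?

Let us begin with the bonds. H4-C4 breaks and H4-C1 forms: the hydrogen leaves the ring carbon that carries the cyclopropyl group and arrives at the neighbouring ring carbon. You can read this off the labelled reaction, `C1CC1[C@@H:4]1[CH:6]=[CH:8][CH:5]=[CH:1]1>>C1CC1[C:4]1=[CH:6][CH:8]=[CH:5][CH2:1]1`. In the reactant `[CH:8]1=[CH:6][CH:4](C2CC2)[CH:1]=[CH:5]1`, C4 holds four single bonds, and the two double bonds of the five-membered ring are C6-C8 and C5-C1. In the product `[CH:8]1=[CH:5][CH2:1][C:4](C2CC2)=[CH:6]1`, C1 is the carbon with four single bonds. The double bonds have to move round the ring with the hydrogen. C6-C8 drops to a single bond and C5-C1 drops to a single bond. C4-C6 rises to a double bond and C8-C5 rises to a double bond. The cyclopropyl ring stays as it is drawn on both sides.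

That leaves the questions. How high is the saddle point above the reactant? How does the answer depend on the method that evaluates the energy? What does a surrounding medium do to it?

A barrier is a number only once its convention is fixed. Here barriers are counted from the reactant at its lowest located minimum; unless something else is named they are given in electronic energy, in the gas phase, at ωB97M-V/def2-TZVP//B3LYP-D3(BJ)/def2-SVP.

With that settled, the hydrogen shift has a barrier in electronic energy above the reactant at its lowest located minimum at ωB97M-V/def2-TZVP//B3LYP-D3(BJ)/def2-SVP in the gas phase that comes to 24.6 kcal/mol.

Now hold the geometries fixed and change only the method. In that comparison, keeping the structures of the saddle point and of the minima on both sides as B3LYP-D3(BJ)/def2-SVP gave them, the barrier in electronic energy above the reactant at its lowest located minimum in the gas phase is 24.2 kcal/mol at B3LYP-D3(BJ)/def2-SVP, 26.6 kcal/mol at B3LYP-D3(BJ)/6-31G(d), 24.9 kcal/mol at M06-2X/6-31G(d), 22.1 kcal/mol at PBE0-D3(BJ)/def2-TZVP and 24.6 kcal/mol at ωB97M-V/def2-TZVP.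

Each of these can be read against the method that produced the geometries. For the first, set against B3LYP-D3(BJ)/def2-SVP, B3LYP-D3(BJ)/6-31G(d)//B3LYP-D3(BJ)/def2-SVP raises the barrier, counted from the reactant at its lowest located minimum, by 2.4 kcal/mol, both in electronic energy in the gas phase. For the next one, set against B3LYP-D3(BJ)/def2-SVP, M06-2X/6-31G(d)//B3LYP-D3(BJ)/def2-SVP moves the barrier, counted from the reactant at its lowest located minimum, by 0.7 kcal/mol, which counts as about the same, both in electronic energy in the gas phase. Then, set against B3LYP-D3(BJ)/def2-SVP, PBE0-D3(BJ)/def2-TZVP//B3LYP-D3(BJ)/def2-SVP lowers the barrier, counted from the reactant at its lowest located minimum, by 2.1 kcal/mol, both in electronic energy in the gas phase.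

The medium comes at the end, and there are two solvents, each described by two continuum models. For toluene, going from the gas phase to a conductor-like polarizable continuum model of toluene at B3LYP-D3(BJ)/def2-SVP, in electronic energy, moves the barrier, counted from the reactant at its lowest located minimum, by 0.5 kcal/mol, which counts as about the same. With the other model, going from the gas phase to the SMD (solvation model based on density) continuum model of toluene at B3LYP-D3(BJ)/def2-SVP, in electronic energy, moves the barrier, counted from the reactant at its lowest located minimum, by 0.9 kcal/mol, which counts as about the same. For acetonitrile, going from the gas phase to a conductor-like polarizable continuum model of acetonitrile at B3LYP-D3(BJ)/def2-SVP, in electronic energy, moves the barrier, counted from the reactant at its lowest located minimum, by 1.0 kcal/mol, which counts as about the same. Finally, going from the gas phase to the SMD (solvation model based on density) continuum model of acetonitrile at B3LYP-D3(BJ)/def2-SVP, in electronic energy, lowers the barrier, counted from the reactant at its lowest located minimum, by 1.6 kcal/mol.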